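What actually has to happen, bond by bond, in this reaction: `C/[N+:9]([O-:4])=[CH:7]/C#N.C[C:3](C)=[N:5]C(F)(F)F>>C[N:9]1[O:4][N:5](C(F)(F)F)[C:3](C)(C)[C@H:7]1C#N`?

Two bonds have to be made, and they are the place to begin: C7-C3 forms and O4-N5 forms. As drawn, C7-N9 drops to a single bond, and C3-N5 drops to a single bond. Now read the partners one at a time. On the left, N9 carries a methyl group, a formal positive charge and the oxygen O4, which carries a formal negative charge; N9 is doubly bonded to C7, and C7 holds one hydrogen and the cyano group. On the right, C3 holds two methyl groups and is doubly bonded to N5, and N5 holds the trifluoromethyl group. Join C7 to C3 and O4 to N5, and a ring closes with five atoms in it: N9, O4, N5, C3 and C7. In the drawn product, N9 and O4 carry no formal charge, and every group named so far stays on its atom.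

As drawn, from left to right, this step is a 1,3-dipolar cycloaddition of a nitrone to an imine. This way round is one of two ways in which these two partners could add; calculation alone does not settle which way such partners take in an experiment.

The calculation follows the exo path, in which the trifluoromethyl group on N5 points away from N9, the dipole's middle atom. Two matters stay open, and we will take each one when the path reaches it. We need two conventions for the walk. Unless the sentence names something else, read every energy as electronic energy at B3LYP-D3(BJ)/def2-SVP in the gas phase and every barrier as measured from the complex of the two partners. Bond orders are Wiberg bond orders in the IAO basis.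

Look at C7-C3 and O4-N5 here: at 25% of the stretch of the path in which the bonds change, the electronic energy at B3LYP-D3(BJ)/def2-SVP in the gas phase is 25.5 kcal/mol above the complex of the two partners, with C7-C3 at 2.31 Å (bond order 0.17), O4-N5 at 2.29 Å (0.11).

Where does the transition state lie? The transition state lies at 55% of the stretch of the path in which the bonds change. And how high does it stand? The calculation puts it at a 36.2 kcal/mol barrier at B3LYP-D3(BJ)/def2-SVP in the gas phase, in electronic energy, above the complex of the two partners. Beside that stands a 38.5 kcal/mol barrier at ωB97M-V/def2-TZVP//B3LYP-D3(BJ)/def2-SVP in the gas phase, in electronic energy, above the complex of the two partners.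

Now set the two new bonds side by side. Do C7-C3 and O4-N5 change together, or one after the other? Along the path O4-N5 lags behind C7-C3. In the calculation, C7-C3 is half changed at 47% of the stretch of the path in which the bonds change, and O4-N5 is half changed at 63% of that stretch.

Return to C7-C3 and O4-N5 once more: at 75% of the stretch of the path in which the bonds change, the electronic energy at B3LYP-D3(BJ)/def2-SVP in the gas phase is 34.2 kcal/mol above the complex of the two partners, with C7-C3 at 1.66 Å (bond order 0.82), O4-N5 at 1.86 Å (0.59). From the point at 75% of that stretch the energy has 8.8 kcal/mol yet to fall to the minimum at the product end of the path. For the step as a whole, the calculation has a 25.4 kcal/mol reaction energy at B3LYP-D3(BJ)/def2-SVP in the gas phase, in electronic energy, between the minima at the two ends of the path.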